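The reaction as drawn is `c1(-n2c3[n:2]ccc(c3c(n2)C)-c2cc(OC)c(cc2)O)ccc(F)cc1.C[CH2:8][Br:7]>>n1c(C)c2c([n+:2]([CH2:8]C)ccc2-c2ccc(O)c(c2)OC)n1-c1ccc(F)cc1.[Br-:7]`. N2 is the pyridine-type ring nitrogen. One neighbour of N2 is a ring carbon bearing hydrogen. The other neighbour is the fusion carbon, which also carries the nitrogen bearing the fluorophenyl group. C8 is the methylene carbon of the bromoethane, and it bears a methyl group and Br7. N2-C8 forms and C8-Br7 breaks. The step is a substitution of halide by a pyridine-type ring nitrogen.

The forecaster reasoned that two neutral partners would turn into a cation and a bromide anion. Only the attraction between those two ions should offset that separation of charge. It reasoned that the fused ring and the aryl group would make N2 a fairly good nucleophile. The forecaster thought that the fluorophenyl group and the methyl group on C8 would get in the way of N2. Those costs should show up in the barrier. The forecaster argued that C8-Br7 should be heavily stretched at the transition state because the separated charge would be repaid only at a late stage. It expected N2-C8 to be fairly short but clearly unfinished at the saddle point. The same two groups should keep that bond a little stretched.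

The optimised structures have C8-Br7 measuring 1.95 Å at the path's reactant end and N2-C8 at 1.48 Å in the path's last minimum. Between those two pictures lie lengths of 1.93 Å for N2-C8 and 2.58 Å for C8-Br7 in the transition structure. The forecast of 2.03 Å for N2-C8 came out 0.10 Å too long. For the carbon-bromine bond, the guess of 2.50 Å for C8-Br7 proved 0.08 Å too short. The three reacting atoms form an angle N2-C8-Br7 of 164° at the saddle.

How much bonding is there at the transition state? GFN2-xTB supplied both the charges and the Wiberg bond orders. On that count the picture has N2-C8 with a bond order of 0.39 at the transition state and C8-Br7 with a bond order of 0.48. Which partner gives electrons? The substrate has given up charge at the transition state, and the bromoethane has taken up charge at the saddle point.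

How high is the climb? The source of energies and geometries is OrbMol v2 (a neural network potential). The zero is the partners' complex, with gas-phase free energy (Grimme's treatment of low modes, 1 atm and 298 K), except where stated. For this step the calculation arrives at a barrier that comes to 36.7 kcal/mol. The blind guess of 34.0 kcal/mol for the barrier lay 2.7 kcal/mol too low. The path started from a single starting conformer. The potential was fitted to ωB97M-V with def2-TZVPD.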